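Which bonds change in the step `CO[C:9]1=[N:8][C@@H:2](c2ccc(C#N)cc2)[CH2:4]1>>CO[C:9](/[N:8]=[CH:2]/c1ccc(C#N)cc1)=[CH2:4]`, and how high is its barrier?

C4-C2 has to break, and it is the one bond of the step that is lost. C4-C9 rises to a double bond, N8-C2 rises to a double bond, and C9-N8 drops to a single bond. Each of these three bonds joins atoms that are already joined in the reactant. The reactant as drawn holds a four-membered ring of three carbons and one nitrogen, with one double bond in the ring, between carbon and nitrogen. Going round the ring, C9 carries the methoxy group and is doubly bonded to N8, and N8 is bonded to C2. C2 carries one hydrogen and the para-cyanophenyl group and is a stereocentre. C4 is a methylene carbon bonded to both C2 and C9. Breaking C4-C2 opens the ring and leaves the same atoms as an open chain in the order C4, C9, N8, C2. That chain carries two double bonds with a single bond between them, a methylene end at C4 and the aryl-bearing carbon C2 at the other end. The bonding pair of C4-C2 and the second pair of the ring's carbon-nitrogen double bond make up the two new double-bond pairs of the product. No hydrogen moves in this step: C4 holds two hydrogens on both sides of the arrow, and C2 holds one. The methoxy group stays on C9, and the cyano group stays in its para position on the benzene ring. The stereocentre at C2 is gone in the product, where that carbon is doubly bonded to N8. Neither structure bears a formal charge, and the two are isomers, so the step is a reorganisation of bonds within one molecule. What remains is the height of the barrier of this ring opening.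

No structure was relaxed in a solvent: each number there rests on single points at the gas-phase geometries and is set against the gas phase; energies are electronic, at B3LYP-D3(BJ)/def2-SVP, the barrier counted from the minimum at the reactant end of the path; 0.5 kcal/mol or less counts as about the same. The calculation finds for this ring opening a barrier of 29.3 kcal/mol in the gas phase. Acetonitrile raises the barrier by 1.0 kcal/mol in the conductor-like model and raises it by 1.8 kcal/mol in SMD. Toluene raises the barrier by 0.5 kcal/mol in the conductor-like model and raises it by 1.2 kcal/mol in SMD: the first counts as about the same as in the gas phase. Between the two solvents in the conductor-like model the barrier differs by 0.5 kcal/mol, which counts as about the same. Charges are IAO charges. The labelled atoms are C2, the carbon bearing the aryl group, C4, the methylene carbon, N8, the ring nitrogen, and C9, the carbon bearing the methoxy group; at them C4-C2 breaks, C4-C9 and N8-C2 rise to double bonds, and C9-N8 drops to a single bond. At the transition state the labelled atoms bear about as much charge, signs aside, as at the reactant end of the path. Of every 100 steps computed alike whose labelled atoms bear about as much charge, signs aside, at the transition state, acetonitrile in the conductor-like model lowers the barrier in 51, leaves it about the same in 33 and raises it in 16: this step is one of the 16 with the higher barrier; in SMD acetonitrile raises this step's barrier.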